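Two paths leave one starting structure, `COc1ccccc1[C:3]([S:4][CH2:6][CH:1]=[CH2:5])=[CH2:8]`, and both end at one product, `COc1ccccc1[C:3](=[S:4])[CH2:8][CH2:5][CH:1]=[CH2:6]`. The fork therefore lies in neither the reactant nor the list of bonds, and the discussion has to begin with what the two paths share. In the reactant, C3 carries the aryl ring with its neighbouring methoxy group, the methylene end C8 and the sulfur atom S4. From S4, an allyl chain runs through C6 and C1 to the methylene end C5.

The drawing fixes the bond changes. C8-C5 forms and S4-C6 breaks. C3-S4 rises to a double bond and C6-C1 rises to a double bond, while C8-C3 drops to a single bond and C1-C5 drops to a single bond. The reacting atoms C8, C3, S4, C6, C1 and C5 make up a ring of six atoms at the transition state, and the aryl ring stands outside it.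

The two paths therefore differ in the shape of the transition state. At the boat saddle point, those six atoms lie roughly as in the boat form of cyclohexane. At the chair saddle point, they lie roughly as in its chair form.

Three questions are open for a reader of the structures. How far has each of the two bonds come at each saddle point? How high is each barrier? And in what respects do the two transition states differ from each other? For the first question, the measure of progress is the bond order, and bond orders are Wiberg bond orders in the IAO basis, at B3LYP-D3(BJ)/def2-SVP.

Take the boat path, where the bond that forms and the bond that breaks can be read in turn: C8-C5 stands at 39% of its change in bond order at the boat transition state, and S4-C6 stands at 56% of its change in bond order. For the pair, on average the two forming and breaking bonds stand at 48% of their change in bond order. The calculation assigns this saddle point a synchronicity of 0.82 at the boat transition state.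

The chair path can be read in the same way. Here, C8-C5 stands at 45% of its change in bond order at the chair transition state, and S4-C6 stands at 50% of its change in bond order. Set against each other, at the chair transition state, S4-C6 and C8-C5 are about equally far along. For the pair, on average the two forming and breaking bonds stand at 47% of their change in bond order at the chair transition state. This optimised structure has a synchronicity of 0.96 at the chair transition state.

With both saddle points described, the second question can be taken up, and energies enter the discussion for the first time. Throughout, unless something else is named, barriers are counted from the reactant at its lowest located minimum and given in electronic energy, in the gas phase, at ωB97M-V/def2-TZVP//B3LYP-D3(BJ)/def2-SVP. Setting the two paths side by side, the calculation finds that from the boat path to the chair path the barrier in electronic energy above the reactant at its lowest located minimum at ωB97M-V/def2-TZVP//B3LYP-D3(BJ)/def2-SVP in the gas phase goes down by 5.3 kcal/mol, from 31.8 kcal/mol to 26.5 kcal/mol. As for the verdict, the chair path is favoured over the boat path, of the paths computed.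

The third question can now be put one bond at a time. Where does the bond that forms stand on each path? Here, the share of its change in bond order that C8-C5 has made at the chair transition state, 45%, is larger than that at the boat transition state, 39%. And the bond that breaks? For that one, the share of its change in bond order that S4-C6 has made at the boat transition state, 56%, is larger than that at the chair transition state, 50%.

Do the two saddle points differ in the overall progress of the pair? On this measure, the mean share of their change in bond order that the two forming and breaking bonds have made at the boat transition state, 48%, and that at the chair transition state, 47%, are about the same. Their place along the path is a separate matter, and the computed answer is that the transition state is central in both paths.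

How evenly do the two bonds move at each saddle point? In the computed structures, the synchronicity at the chair transition state, 0.96, is larger than that at the boat transition state, 0.82. A second pair of barriers stands beside those given above, and the reader can set one pair against the other: the barrier in electronic energy above the reactant at its lowest located minimum at B3LYP-D3(BJ)/def2-SVP in the gas phase on the boat path, 23.9 kcal/mol, is higher than that on the chair path, 19.1 kcal/mol.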